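`C/[N:7]=[N+:1](\C)[N-:9]C(=O)C(F)F.CS[C:3]#[CH:2]>>CS[C:3]1=[CH:2][N:7](C)[N:1](C)[N:9]1C(=O)C(F)F`

`C/[N:7]=[N+:1](\C)[N-:9]C(=O)CC#N.CS[C:3]#[CH:2]>>CS[C:3]1=[CH:2][N:7](C)[N:1](C)[N:9]1C(=O)CC#N`

As drawn, from left to right, either reaction is a 1,3-dipolar cycloaddition of an azimine to an alkyne.

The single change sits on the carbonyl carbon: the difluoromethyl member has a difluoromethyl group there, a carbon bearing two fluorines and one hydrogen, and the cyanomethyl member has a cyanomethyl group, a methylene bearing a cyano group. Everything else in the two drawings is identical. The azimine is a chain of three nitrogens: N7 carries a methyl group and is double-bonded to N1, N1 carries a methyl group and the positive charge, and N9 carries the negative charge and the carbonyl group. The partner in both members is the same alkyne, with a methylthio group on C3 and a hydrogen on C2. Two bonds form, N7-C2 and N9-C3. N7-N1 drops to a single bond, and C2-C3 goes from a triple to a double bond. No bond breaks. The changed group is on no reacting atom: N9 gains a bond, the carbonyl carbon stands next to N9, and the group sits on that carbonyl carbon, one atom further off. Each product is a neutral five-membered ring of three nitrogens and two carbons. In that ring the carbonyl group stays on N9, the methyl groups on N7 and N1, and the methylthio group on C3.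

The barriers are given in electronic energy, in the gas phase; which barrier is the lower is said only for gaps over 1.0 kcal/mol; for either member a barrier is the height above the separated molecules; the geometries come from B3LYP-D3(BJ)/def2-SVP for both levels. The barriers at B3LYP/def2-SVP are 11.8 kcal/mol for the difluoromethyl member and 15.0 kcal/mol for the cyanomethyl member; between the two lies a gap of 3.2 kcal/mol, the difluoromethyl member being the lower. At B3LYP-D3(BJ)/def2-SVP the barrier is 2.2 kcal/mol for the difluoromethyl member and 3.7 kcal/mol for the cyanomethyl member; the gap is 1.5 kcal/mol, and the lower barrier is the difluoromethyl member's. Between B3LYP/def2-SVP and B3LYP-D3(BJ)/def2-SVP the two barriers move by -9.6 kcal/mol (the difluoromethyl member) and -11.3 kcal/mol (the cyanomethyl member); with its sign, as the cyanomethyl member's barrier less the difluoromethyl member's, the gap reads +3.2 kcal/mol and then +1.5 kcal/mol: a move of 1.7 kcal/mol. Among 354 counted pairs that 297 reactions of the class form, the same change of level moves a barrier by 8.6 kcal/mol in the median and a pair's gap by 0.4 kcal/mol, sizes without sign; eight of ten gaps move by 0.8 kcal/mol or less; the order that is called at B3LYP/def2-SVP, in 214 pairs, stands at B3LYP-D3(BJ)/def2-SVP in 196, is turned round in 2 and is too close to call in 16; this pair is among those counted. As for a further pair of this class, the estimate of the gap at B3LYP-D3(BJ)/def2-SVP is the gap at B3LYP/def2-SVP, to within 0.8 kcal/mol in eight cases of ten; the barriers themselves move at least twice as far: 8.6 kcal/mol in the median against 0.4 kcal/mol; none of these numbers says how accurate either level is. The gap of this pair moves by 1.7 kcal/mol, which lies beyond the 0.8 kcal/mol that covers eight cases of ten; the order of the two holds, with the difluoromethyl member the lower at B3LYP/def2-SVP as at B3LYP-D3(BJ)/def2-SVP.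

How often such an estimate holds was counted on some computed cases of the class; for further cases it may hold less often.

On the same geometries the more reliable ωB97M-V/def2-TZVP gives barriers of 11.3 kcal/mol for the difluoromethyl member and 10.3 kcal/mol for the cyanomethyl member. By those values the two barriers are too close to rank.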